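A: In `C[C:8](/[CH:3]=[C:6](/c1ccoc1)[CH:4]=[CH2:9])=[C:2]=O>>C[C:8]1=[CH:3][C:6](c2ccoc2)=[CH:4][CH2:9][C:2]1=O` a methyl group sits on C8, next to the ketene carbon C2, a furan ring sits on C6, and C9 is a bare methylene end with no substituent.

A: As drawn, from left to right, this step is a six-electron ring closure of a dienylketene to a cyclohexa-2,4-dienone.

B: Which bonds have to change?

A: C2-C9 forms. The product carries a six-membered ring with a ketone in it. C2-C8, C3-C6 and C4-C9 drop to single bonds, while C8-C3 and C6-C4 rise to double bonds.

B: What does the new bond look like at the saddle point?

A: Bond orders are Wiberg bond orders in the IAO basis and charges are IAO charges, at B3LYP-D3(BJ)/def2-SVP. The optimised structure has C2-C9 at 2.23 Å at the transition state, and the closed ring has C2-C9 at 1.52 Å at the product end of the path. In terms of bond order, C2-C9 has covered 26% of the way to its product bond order at the transition state.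

B: And the bonds along the chain?

A: The calculation has C2-C8 with a bond order of 1.43, C8-C3 with a bond order of 1.27 and C3-C6 with a bond order of 1.50. Next come C6-C4 with a bond order of 1.20 and C4-C9 with a bond order of 1.63.

B: Where on the path does that place the saddle point, and is there any intermediate stop?

A: This is an early transition state, and along the path the bonds change in one stage.

B: Does charge shift at the two ends of the new bond?

A: The ketene end carries 0.43 e on C2 at the reactant end of the path and then 0.39 e on C2 at the transition state. The methylene end carries -0.28 e on C9 at the reactant end of the path and then -0.32 e on C9 at the transition state.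

B: How high is the climb?

A: For this, what follows is free energy (low modes after Grimme, 1 M) at ωB97X-D/def2-SVP on geometries from B3LYP-D3(BJ)/def2-SVP in the gas phase wherever nothing else is named, with each barrier counted from the minimum at the reactant end of the path. The ring closure needs a barrier in free energy (low modes after Grimme, 1 M) above the minimum at the reactant end of the path at ωB97X-D/def2-SVP//B3LYP-D3(BJ)/def2-SVP in the gas phase that comes to 9.7 kcal/mol.

B: Does a polar continuum move that?

A: Going from the gas phase to the SMD (solvation model based on density) continuum model of acetonitrile at B3LYP-D3(BJ)/def2-SVP, in electronic energy, moves the barrier, counted from the minimum at the reactant end of the path, by 0.5 kcal/mol, which counts as about the same.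

B: And where does the step end?

A: The ring ketone comes out with a reaction energy of -33.6 kcal/mol in free energy (low modes after Grimme, 1 M) between the minima at the two ends of the path at ωB97X-D/def2-SVP//B3LYP-D3(BJ)/def2-SVP in the gas phase.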